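How far along its path does the saddle point lie in this step, `CC(=O)OC[C:2](COC(C)=O)=[O+:3][O-:7].C[OH:1]>>CC(=O)OC[C:2](COC(C)=O)([O:3][OH:7])[O:1]C`, and where does that stand among steps of its kind?

Let us begin with the bonds that have to be made and broken: C2-O1 forms, O7-H1 forms and O1-H1 breaks. The step drawn here, read from left to right, is a gas-phase addition of the O-H bond of a single water or alcohol molecule across a carbonyl oxide.

Now take the molecules one at a time, and keep the labels in view. The carbonyl oxide is `CC(=O)OC[C:2](COC(C)=O)=[O+:3][O-:7]`. Its carbon, C2, is joined by a double bond to O3. O3 carries the formal positive charge and is joined by a single bond to the end oxygen, O7, which carries the formal negative charge. C2 bears no hydrogen. Its two remaining positions hold two arms that are alike as drawn: each is a methylene group bonded to the oxygen of an acetate ester, so each ester group stands one methylene group away from C2. Neither arm has a bond that forms or breaks in this step.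

The alcohol is methanol, `C[OH:1]`. Its oxygen, O1, bears a methyl group and the hydrogen H1, and those are the only two atoms bonded to O1.

Next, trace the atoms through to the product, `CC(=O)OC[C:2](COC(C)=O)([O:3][OH:7])[O:1]C`. O1 keeps its methyl group and becomes bonded to C2, which places a methoxy group on that carbon. H1 starts on O1 and ends on O7, so the chain of O3, O7 and H1 is now a hydroperoxy group on C2. C2-O3 drops to a single bond, and both formal charges are gone from the drawing. C2 now carries four single bonds: to O1, to O3 and to the two methylene carbons of the arms, which stand unchanged. The two partners have become one neutral molecule, with the methoxy group and the hydroperoxy group on the same carbon between the two ester arms.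

To place any structure along this path, then, watch the three bonds named at the start: C2-O1, O7-H1 and O1-H1.

Energies are electronic, at B3LYP-D3(BJ)/def2-SVP in the gas phase, counted from the complex of the two partners; how far a bond has come means the share made of its change in Wiberg bond order between the path's two ends. This step's barrier is 6.6 kcal/mol and its reaction energy -32.0 kcal/mol. At the saddle point C2-O1 measures 2.04 Å (bond order 0.31), O7-H1 measures 1.48 Å (bond order 0.26) and O1-H1 measures 1.06 Å (bond order 0.62). There the three forming and breaking bonds have come 24% of their way on the mean; in its class, 79 steps computed alike, the median is 27% and eight of ten lie between 20% and 32%: this step lies inside that span. Halved at the median of their reaction energies, -31.0 kcal/mol, these steps show a median of 23% at the saddle points of the more downhill half and of 29% in the other half: in this class the bonds have come less far at the saddle points of the more downhill steps; this step is of the more downhill half. Three classes, computed alike and ordered by their median reaction energies, each with that median and, behind it, the median of how far the bonds have come at its saddle points: 66 steps of the kind a 1,3-dipolar cycloaddition of a nitrile imine to a carbonyl group: -43.4 kcal/mol, 26%; this step's own class, 79 steps: -31.0 kcal/mol, 27%; 709 steps of the kind an electrocyclic ring opening of a cyclobutenone to a vinylketene: -1.0 kcal/mol, 59%. Eight of ten or more of the steps of this step's class keep within 7 points of its median; allow for as much on a next step of the class; less far the more downhill that next step is.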